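The step as drawn is `C[C:8](=[CH2:5])[CH2:4][O:2][S@@:3](=O)c1ccoc1>>C[C:8]([CH2:5][S:3](=O)(c1ccoc1)=[O:2])=[CH2:4]`. C8 carries a methyl group and is bonded to two methylene carbons, C5 through a double bond and C4 through a single bond. C4 is bound to O2, and O2 to S3. S3 also carries a second oxygen, drawn double, and a furan ring bonded through one of its carbons.

As drawn, from left to right, this step is a [2,3] rearrangement of an allyl sulfinate to an allyl sulfone.

Which bonds have to change? C5-S3 forms and C4-O2 breaks. C5-C8 drops to a single bond, C8-C4 rises to a double bond, and O2-S3 rises to a double bond. That leaves three questions: how long are the two bonds at the saddle point, which of them moves sooner, and how high is the climb?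

How long are C5-S3 and C4-O2 at the saddle point? The optimised structure has 2.54 Å for C5-S3 and 2.07 Å for C4-O2 at the transition state, with the reacting atoms in a ring of five atoms. Against these stand a C4-O2 distance of 1.44 Å at the reactant end of the path and a C5-S3 distance of 1.84 Å at the product end of the path.

The charges are IAO charges and the bond orders are of Wiberg's kind, in the IAO basis, at B3LYP-D3(BJ)/def2-SVP. How far has each bond come by that point? C5-S3 stands at 29% of its change in bond order at the transition state, and C4-O2 stands at 61% of its change in bond order. And along the whole path, which bond moves sooner? Along the path C4-O2 changes before C5-S3, and the path has a single stage.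

Where does the saddle point lie between reactant and product? The saddle point is central, and the two forming and breaking bonds have made 45% of their change in bond order on average at the transition state.

What happens to the charge at the two ends of O2-S3 while C4-O2 stretches? O2 carries -0.57 e on O2 at the reactant end of the path and -0.75 e on O2 at the transition state. S3 carries 1.26 e on S3 at the reactant end of the path and 1.46 e on S3 at the transition state.

How high is the climb to the saddle point? The setting, unless another is named: electronic energy, ωB97M-V/def2-TZVP//B3LYP-D3(BJ)/def2-SVP, the gas phase, with a barrier measured from the minimum at the reactant end of the path. The climb comes out as a barrier that comes to 37.3 kcal/mol above the minimum at the reactant end of the path, in electronic energy at ωB97M-V/def2-TZVP//B3LYP-D3(BJ)/def2-SVP in the gas phase. Where does the step end? It ends with a reaction energy that comes to -11.5 kcal/mol between the minima at the two ends of the path, in electronic energy at ωB97M-V/def2-TZVP//B3LYP-D3(BJ)/def2-SVP in the gas phase.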